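What could the forecaster see, and what could it not? It had the drawn structures and the bonds that change, and it had no number from the calculation. The reaction as drawn is `[c:8]12[cH:12][cH:9][c:5]([c:10](c1oc(cc2)=O)CN1Cc2c(CC1)cccc2)[O:11][C:6](C)([CH:1]=[CH2:2])C>>[C:6](C)(C)=[CH:1][CH2:2][C@H:9]1[CH:12]=[c:8]2ccc(=O)oc2=[C:10](CN2CCc3ccccc3C2)[C:5]1=[O:11]`. The reaction is the Claisen rearrangement of an allyl aryl ether.

What can anyone read off this drawing? In the reactant O11 joins the ring carbon C5 to C6, and C6 bears two methyl groups and the vinyl group made of C1 and C2. C5 has two ring neighbours: C9, which carries a hydrogen, and C10, which carries a methylene group linked to a ring amine. As drawn, C2-C9 forms and C6-O11 breaks. O11-C5 turns into a double bond, C1-C6 rises to a double bond, and C2-C1 becomes single. In the product C9 carries one hydrogen and the chain through C2.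

The forecaster reasoned that the step would cost the ring its benzene-like bonding. It thought that the two methyl groups on C6 would weaken C6-O11 and stabilise a partial positive charge on that carbon. The forecaster argued that the substituent on C10 would raise the energy of the reactant. It reasoned, mistakenly, that C5-C9 should have somewhat more double-bond character than a benzene bond and should help the attack at C9; in a coumarin like this one, that bond has, if anything, less double-bond character. The forecaster concluded that these features should lower the barrier. The forecaster pictured a stretched C6-O11 because the tertiary carbon should depart readily. It expected a long C2-C9 since C2 would approach a carbon that would be largely benzene-like. The forecaster concluded that the two partial bonds should be similar in length.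

The origin of both geometries and energies is a neural network potential, OrbMol v2. Throughout, counting starts at the reactant-side minimum, with gas-phase electronic energy.

How high is the climb? The calculation gives a barrier of 35.9 kcal/mol; the blind guess of 30.0 kcal/mol for the barrier was 5.9 kcal/mol too low. For the step as a whole there is a 10.5 kcal/mol reaction energy, between the minima at either end. The path was followed from a single starting conformer.

What has to be known about the bonds? GFN2-xTB yielded the bond orders, of Wiberg's kind. Around the ring, the saddle point shows a bond order of 1.16 for C5-C9 in the transition state, a bond order of 1.17 for C5-C10 and a bond order of 1.35 for C9-C12. Beside these stands a bond order of 1.43 for C12-C8. What of the oxygen and the chain? Here the computed structure has a bond order of 1.49 for O11-C5, a bond order of 1.39 for C1-C6 and a bond order of 1.51 for C2-C1. The two bonds that form and break come to a bond order of 0.29 for C2-C9 and a bond order of 0.22 for C6-O11.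

Now the distances, each with a reference. The optimised reactant has C6-O11 measuring 1.46 Å in the path's first minimum. Against that stands C6-O11 at 2.21 Å in the transition structure; the forecast of 2.40 Å for C6-O11 proved 0.19 Å too long. The new bond has its reference in the optimised product, with a C2-C9 length of 1.57 Å at the end of the path. Beside it stands C2-C9 at 2.21 Å in the transition structure; the guess of 2.40 Å for C2-C9 came out 0.19 Å too long. The potential was fitted to ωB97M-V/def2-TZVPD. To match DFT on like steps, the energy of the saddle point was lowered by three tenths of a kcal/mol.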